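Which bonds change in the step `COC[C@:4]1(C)[CH2:6][C:1](=O)[O:5]1>>COC[C:4](C)=[O:5].O=[C:1]=[CH2:6]`, and what stands on each side of it?

On the left, C4 carries a methyl group and a methoxymethyl group beside its two ring bonds, to C6 and O5; C6 is a methylene carbon, and C1 bears a carbonyl oxygen outside the ring. As drawn, from left to right, this step is a [2+2] cycloreversion of a beta-lactone to a ketene and a carbonyl compound.

The single molecule on the left, `COC[C@:4]1(C)[CH2:6][C:1](=O)[O:5]1`, holds a four-membered ring with one oxygen in it. The right side has two molecules. The ketone `COC[C:4](C)=[O:5]` has C4 as its carbonyl carbon and O5 as its carbonyl oxygen, with the methyl group and the methoxymethyl group on C4. The ketene `[CH2:6]=[C:1]=O` has C6 as its methylene end and C1 as its central carbon. Two bonds break: C6-C4 and O5-C1. C6-C1 rises to a double bond, and C4-O5 rises to a double bond. C4 is a stereocentre as drawn on the left and has three neighbours on the right. The ether oxygen of the methoxymethyl group stands one carbon away from C4.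

By reaction energy is meant the difference between the separate, relaxed molecules of the two sides; electronic energies in the gas phase are used throughout; the geometries come from B3LYP-D3(BJ)/def2-SVP and stay the same at both levels. For this step the calculation gives a reaction energy of 25.0 kcal/mol at B3LYP/def2-SVP and of 30.5 kcal/mol at B3LYP-D3(BJ)/def2-SVP: a shift of +5.5 kcal/mol. Within the class, over 167 counted steps, the median shift is +5.4 kcal/mol and eight of ten fall between +3.8 kcal/mol and +6.6 kcal/mol; this step is among those counted and lies inside that span. For a further step of this class, the reaction energy at B3LYP-D3(BJ)/def2-SVP is estimated as the one at B3LYP/def2-SVP plus 5.4 kcal/mol, allowing 1.6 kcal/mol, that span's farthest reach from its median; such a margin covers the move from one level to the other and says nothing of the error left at the second. Applied to this step, the rule turns 25.0 kcal/mol into 30.4 kcal/mol (plus 5.4 kcal/mol); the calculation at B3LYP-D3(BJ)/def2-SVP has 30.5 kcal/mol; the difference, 0.1 kcal/mol, is inside the margin.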